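Notes to self on the ring closure of `C[C:8](N[N:3]=[C:9]=O)=[O:5]` to `C[C:8]12N[N:3]1[C:9](=O)[O:5]2`.

Start with what sits where. C8 is the acyl carbon: it carries a methyl group, the carbonyl oxygen O5 and an amide-type nitrogen with one hydrogen. That nitrogen is bonded to N3, and N3 is the nitrogen end of an isocyanate group whose central carbon is C9; C9 also holds a terminal oxygen that keeps its double bond throughout. So the chain runs from C8 over the unlabelled nitrogen to N3 and on to C9, with O5 hanging off C8.

Now the bond changes as drawn. C8-N3 forms, which closes a three-membered ring of C8, the unlabelled nitrogen and N3. C9-O5 forms, which closes a second small ring of C8, N3, C9 and O5 in the product. C8-O5 drops to a single bond. N3-C9 drops to a single bond. The product is therefore bicyclic, with C8-N3 as the shared edge. At the saddle point the reacting atoms C8, N3, C9 and O5 form a ring of four atoms.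

Questions to keep open while reading the energies. How high is the climb to a saddle point that has to close two small rings in the same step? How much does that height move when the functional and the basis set are changed? What does the dispersion term alone do?

Convention before any energy: unless something else is named, an energy here is an electronic energy at B3LYP-D3(BJ)/def2-SVP in the gas phase, and a barrier is counted from the minimum at the reactant end of the path.

Barriers, one functional after another: with the saddle point and the minima on both sides kept as optimised at B3LYP-D3(BJ)/def2-SVP, the barrier in electronic energy above the minimum at the reactant end of the path in the gas phase comes to 66.5 kcal/mol at B3LYP/def2-SVP, 60.4 kcal/mol at M06-2X/def2-TZVP, 58.2 kcal/mol at ωB97M-V/def2-TZVP and 66.7 kcal/mol at B3LYP-D3(BJ)/def2-SVP.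

Next the energy difference between the two ends. At the geometry's own level the calculation gives a reaction energy of 49.2 kcal/mol in electronic energy between the minima at the two ends of the path at B3LYP-D3(BJ)/def2-SVP in the gas phase. With the dispersion term left out it gives a reaction energy of 48.8 kcal/mol in electronic energy between the minima at the two ends of the path at B3LYP/def2-SVP//B3LYP-D3(BJ)/def2-SVP in the gas phase. The next functional gives a reaction energy of 39.1 kcal/mol in electronic energy between the minima at the two ends of the path at M06-2X/def2-TZVP//B3LYP-D3(BJ)/def2-SVP in the gas phase. The remaining one gives a reaction energy of 38.4 kcal/mol in electronic energy between the minima at the two ends of the path at ωB97M-V/def2-TZVP//B3LYP-D3(BJ)/def2-SVP in the gas phase.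

Now the shifts against the geometry's own level, same order. As for dispersion, at B3LYP-D3(BJ)/def2-SVP, in electronic energy, the D3(BJ) dispersion term moves the barrier, counted from the minimum at the reactant end of the path, by 0.3 kcal/mol, which counts as about the same. Then, going from B3LYP-D3(BJ)/def2-SVP to M06-2X/def2-TZVP//B3LYP-D3(BJ)/def2-SVP, in electronic energy in the gas phase, lowers the barrier, counted from the minimum at the reactant end of the path, by 6.4 kcal/mol. Finally, going from B3LYP-D3(BJ)/def2-SVP to ωB97M-V/def2-TZVP//B3LYP-D3(BJ)/def2-SVP, in electronic energy in the gas phase, lowers the barrier, counted from the minimum at the reactant end of the path, by 8.5 kcal/mol.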